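Which bonds have to be made and broken in `C[C:3](=O)[N:5](C)/[CH:8]=[N:4]/C(F)F>>C[C:3](=O)[N:4](C(F)F)/[CH:8]=[N:5]/C`? C3-N4 has to form and C3-N5 has to break. The step drawn here, read from left to right, is a 1,3-shift of an acyl group between the two nitrogens of an amidine.

Look at the reactant with me. What does C3 carry? It is the carbonyl carbon of the acyl group, so you see a doubly bonded oxygen, a methyl group and a single bond to N5. And what about N5? Besides C3, it bears a methyl group and a single bond to C8, which gives you three single bonds on that nitrogen and no hydrogen. C8 is the one carbon between the two nitrogens, and it carries a hydrogen and a double bond to N4. N4 bears a difluoromethyl group.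

What is new in the product? The new bond C3-N4 puts the acyl group on the nitrogen that bears the difluoromethyl group. N5-C8 rises to a double bond, and C8-N4 drops to a single bond. N5 now bears its methyl group and that double bond.

Geometries from B3LYP-D3(BJ)/def2-SVP; on them electronic energies in the gas phase, barriers from the reactant at its lowest located minimum. At B3LYP/def2-SVP this step's barrier is 41.4 kcal/mol, at B3LYP-D3(BJ)/def2-SVP 41.3 kcal/mol: a move by -0.1 kcal/mol. In its class the 86 steps computed alike have a median move of -0.2 kcal/mol; eight of ten moves range from -1.0 kcal/mol to +0.7 kcal/mol: this step lies inside that span. At -0.2 kcal/mol the class's median move adds little, so the allowance matters most; the class's median added to the barrier at B3LYP/def2-SVP estimates the barrier at B3LYP-D3(BJ)/def2-SVP for a next step computed alike, 0.9 kcal/mol being the allowance: no fewer than eight of ten counted steps lay within the allowance. With nothing added this step's barriers at B3LYP/def2-SVP and at B3LYP-D3(BJ)/def2-SVP lie 0.1 kcal/mol apart; the median puts the sum at 41.2 kcal/mol, a distance of 0.1 kcal/mol: within the allowance. This step is itself among the 86 steps counted.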